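In `Cl[c:8]1o[cH:7][cH:6][cH:3]1.O=C1C=C(Br)C(=O)[CH:2]=[CH:5]1>>O=C1C=C(Br)C(=O)[C@H:2]2[C@:8]3(Cl)O[C@@H:7]([CH:6]=[CH:3]3)[C@@H:5]12`, chlorine and the ring oxygen both sit on C8, and the same oxygen links C8 to C7, which carries a hydrogen. C3 and C6 lie between C8 and C7 in the five-membered ring, each with a hydrogen. In the partner, a double bond joins C2 and C5, each of which carries a hydrogen and stands next to a carbonyl group. Bromine sits on the other double bond of that six-membered ring, and one carbonyl carbon separates the bromine-bearing carbon from C2. C8-C2 forms and C7-C5 forms. C3-C6 rises to a double bond, while C8-C3, C6-C7 and C2-C5 each drop to a single bond.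

The step drawn here, read from left to right, is a Diels-Alder reaction.

At the saddle point the reacting atoms form a ring of six atoms, and the shape is endo: the rest of the dienophile's ring, the ring that holds C2 and C5, points towards the diene's two inner carbons, C3 and C6. That saddle point and the minima on both sides were optimised at B3LYP-D3(BJ)/def2-SVP, and every other level here is a single point on those geometries. How high is the barrier at that level? What does each other level give for the same saddle point, and by how much does each value stand apart from the first?

Unless something else is named, barriers are counted from the separated molecules and given in electronic energy, in the gas phase, at B3LYP-D3(BJ)/def2-SVP. The calculation starts from a barrier of 10.8 kcal/mol in electronic energy above the separated molecules at B3LYP-D3(BJ)/def2-SVP in the gas phase. The same functional with another basis set gives a barrier of 10.1 kcal/mol in electronic energy above the separated molecules at B3LYP-D3(BJ)/6-31G(d)//B3LYP-D3(BJ)/def2-SVP in the gas phase. A further functional on the original basis set brings a barrier of 6.3 kcal/mol in electronic energy above the separated molecules at PBE0-D3(BJ)/def2-SVP//B3LYP-D3(BJ)/def2-SVP in the gas phase. Another functional again, on that basis set, comes to a barrier of 12.4 kcal/mol in electronic energy above the separated molecules at ωB97X-D/def2-SVP//B3LYP-D3(BJ)/def2-SVP in the gas phase. The same functional on a further basis set yields a barrier of 16.5 kcal/mol in electronic energy above the separated molecules at ωB97X-D/def2-TZVP//B3LYP-D3(BJ)/def2-SVP in the gas phase. The series closes with a barrier of 13.5 kcal/mol in electronic energy above the separated molecules at ωB97M-V/def2-TZVP//B3LYP-D3(BJ)/def2-SVP in the gas phase.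

What separates the two sides of the drawn step? Taken in the same order, the series opens with a -8.5 kcal/mol reaction energy in electronic energy between the separate, relaxed molecules of the two sides at B3LYP-D3(BJ)/def2-SVP in the gas phase. Beside it stands a -10.1 kcal/mol reaction energy in electronic energy between the separate, relaxed molecules of the two sides at B3LYP-D3(BJ)/6-31G(d)//B3LYP-D3(BJ)/def2-SVP in the gas phase. Next comes a -17.5 kcal/mol reaction energy in electronic energy between the separate, relaxed molecules of the two sides at PBE0-D3(BJ)/def2-SVP//B3LYP-D3(BJ)/def2-SVP in the gas phase. Then comes a -14.7 kcal/mol reaction energy in electronic energy between the separate, relaxed molecules of the two sides at ωB97X-D/def2-SVP//B3LYP-D3(BJ)/def2-SVP in the gas phase. There is also a -9.5 kcal/mol reaction energy in electronic energy between the separate, relaxed molecules of the two sides at ωB97X-D/def2-TZVP//B3LYP-D3(BJ)/def2-SVP in the gas phase. The series ends with a -13.6 kcal/mol reaction energy in electronic energy between the separate, relaxed molecules of the two sides at ωB97M-V/def2-TZVP//B3LYP-D3(BJ)/def2-SVP in the gas phase.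

Now each barrier against the value at the geometry's own level, in the same order. To begin, set against B3LYP-D3(BJ)/def2-SVP, B3LYP-D3(BJ)/6-31G(d)//B3LYP-D3(BJ)/def2-SVP moves the barrier, counted from the separated molecules, by 0.7 kcal/mol: the two values count as about the same; both barriers are in electronic energy in the gas phase. Next, set against B3LYP-D3(BJ)/def2-SVP, PBE0-D3(BJ)/def2-SVP//B3LYP-D3(BJ)/def2-SVP lowers the barrier, counted from the separated molecules, by 4.5 kcal/mol; both barriers are in electronic energy in the gas phase. Then, set against B3LYP-D3(BJ)/def2-SVP, ωB97X-D/def2-SVP//B3LYP-D3(BJ)/def2-SVP raises the barrier, counted from the separated molecules, by 1.6 kcal/mol; both barriers are in electronic energy in the gas phase. Further, set against B3LYP-D3(BJ)/def2-SVP, ωB97X-D/def2-TZVP//B3LYP-D3(BJ)/def2-SVP raises the barrier, counted from the separated molecules, by 5.7 kcal/mol; both barriers are in electronic energy in the gas phase. Finally, set against B3LYP-D3(BJ)/def2-SVP, ωB97M-V/def2-TZVP//B3LYP-D3(BJ)/def2-SVP raises the barrier, counted from the separated molecules, by 2.7 kcal/mol; both barriers are in electronic energy in the gas phase.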